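Take a good look at this reaction, class, because you will reason from it alone: `O=C(c1ccccn1)c1c(nc(s1)NC[CH:9]=[CH2:3])N.C1CCCC(C1)[C:6]#[N+:7][O-:8]>>c1cccnc1C(=O)c1sc(NC[C@@H:9]2[O:8][N:7]=[C:6]([CH2:3]2)C2CCCCC2)nc1N`. The forecaster reasoned at once that the alkene was unactivated. The forecaster was shown the structures, the changing bonds, the method and what was asked, and no number. It reasoned that the methylene group separated the alkene from the aminothiazole ring, so the ring and its ketone should have only a weak effect on the reacting carbons. It judged the cyclohexyl group an ordinary alkyl group, and it expected that group to add little at C6.

What should the barrier rest on, then? The forecaster expected the bending of the nitrile oxide at C6 and N7 to be the main cost. You might stop there, but the forecaster looked further. It pictured the oxygen of the nitrile oxide binding to polar sites of the substrate in the gas phase. It reasoned that part of this attraction must be given up at the transition state. It concluded that the barrier should be slightly greater for that.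

And the two forming bonds? The forecaster expected an early, mildly asynchronous transition state. It expected C3-C6 to be the shorter of the two, and it expected C9-O8 to be the longer because the oxygen end should form later.

Now read the drawing for yourself. In the reactants, C3 is the terminal carbon of the alkene and C9 is its internal carbon. In the product, C3-C6 and C9-O8 form, C3-C9 becomes a single bond and C6-N7 drops to a double bond.

In kind, the step is a cycloaddition of a nitrile oxide to a terminal alkene. Both energies and geometries were taken from OrbMol v2, which is a neural network potential. The potential mimics ωB97M-V with def2-TZVPD. A small network trained on similar steps at the potential's target DFT level corrected geometries and energies alike. Gas-phase electronic energy is meant, measured from the two partners' complex.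

How high is the climb? The computation yields an activation barrier of 19.2 kcal/mol. The blind forecast of 15.0 kcal/mol for the barrier lay 4.2 kcal/mol too low. For the step as a whole, you have a reaction energy of -40.1 kcal/mol, from start to end of the path. The barrier is counted from one arrangement and conformer of the partners, and a lower one is not ruled out.

How far have the bonds come at the transition state? GFN2-xTB provided charges and Wiberg bond orders. The computed structure has C3-C6 with a bond order of 0.29 at the saddle and C9-O8 with a bond order of 0.22. For the bonds of the two partners, the same structure has C3-C9 with a bond order of 1.66, C6-N7 with a bond order of 2.10 and N7-O8 with a bond order of 1.36.

What about distances? For scale, the product has C3-C6 of length 1.51 Å in the path's last minimum and C9-O8 measuring 1.44 Å at the end of the path. Back at the saddle point, you find a C3-C6 length of 2.16 Å in the transition structure. The guess of 2.25 Å for C3-C6 lay 0.09 Å too long. Its partner bond appears as C9-O8 measuring 2.21 Å at the saddle point. The forecast of 2.37 Å for C9-O8 came out 0.16 Å too long.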